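Two bonds have to be made in `CCC(=O)[c:4]1[n:8][n:6][cH:3][n:9][n:10]1.C[C:7](C)=[CH:1][N+](=O)[O-]>>CCC(=O)[C@@:4]12[N:8]=[N:6][C@@H:3]([N:9]=[N:10]1)[C:7](C)(C)[C@@H:1]2[N+](=O)[O-]`: C4-C1 and C3-C7. Nothing is severed outright. The six-membered ring of the azine holds C4, N8, N6, C3, N9 and N10, with the propanoyl group on C4 and a hydrogen on C3. In the alkene, C7 carries two methyl groups, and C1 carries the nitro group and a hydrogen. Reading across the arrow, C1-C7 drops to a single bond, N8-N6 and N10-N9 rise to double bonds, and C4-N8, C4-N10, N6-C3 and N9-C3 drop to single bonds. In the product, C4 and C3 are joined by three bridges of two atoms each: N8 with N6, N10 with N9, and C1 with C7.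

The step drawn here, read from left to right, is a Diels-Alder reaction of an azine with an alkene or allene.

The saddle point and the minima on both sides were optimised at B3LYP-D3(BJ)/def2-SVP, and every other level in this discussion is a single point on those geometries. What remains open can be put as questions. How far does the barrier differ from level to level on this saddle point, and with what sign? How high is it at each level? What reaction energy belongs to each level?

Here the level is B3LYP-D3(BJ)/def2-SVP in the gas phase, energies are told in electronic energy and a barrier is measured from the separated molecules, save where something else is named.

Take first the single point that shares its basis set with the geometry's own level, B3LYP/def2-SVP. In the calculation, from B3LYP-D3(BJ)/def2-SVP to B3LYP/def2-SVP//B3LYP-D3(BJ)/def2-SVP the barrier, counted from the separated molecules, rises by 13.9 kcal/mol; both barriers are in electronic energy in the gas phase. The second single point uses M06-2X/6-311+G(d,p), with another basis set as well. With that single point, from B3LYP-D3(BJ)/def2-SVP to M06-2X/6-311+G(d,p)//B3LYP-D3(BJ)/def2-SVP the barrier, counted from the separated molecules, moves by 0.7 kcal/mol: the two values count as about the same; both barriers are in electronic energy in the gas phase.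

Turning to the heights themselves, the barrier in electronic energy above the separated molecules in the gas phase, always with the saddle point and the minima on both sides as optimised at B3LYP-D3(BJ)/def2-SVP, comes to 11.3 kcal/mol at B3LYP-D3(BJ)/def2-SVP, 25.2 kcal/mol at B3LYP/def2-SVP and 12.0 kcal/mol at M06-2X/6-311+G(d,p).

The last question concerns the two ends of the path, the separated reactants and the bridged product. The step comes out with a reaction energy that comes to -20.6 kcal/mol between the separate, relaxed molecules of the two sides, in electronic energy at B3LYP-D3(BJ)/def2-SVP in the gas phase. The first single point yields a reaction energy that comes to -7.3 kcal/mol between the separate, relaxed molecules of the two sides, in electronic energy at B3LYP/def2-SVP//B3LYP-D3(BJ)/def2-SVP in the gas phase. The second single point yields a reaction energy that comes to -25.4 kcal/mol between the separate, relaxed molecules of the two sides, in electronic energy at M06-2X/6-311+G(d,p)//B3LYP-D3(BJ)/def2-SVP in the gas phase.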